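What does the transition state look like for `C[C:3](C)=[CH2:7].N#Cc1cccc([C:4](=[O:1])[O:10][OH:9])c1>>C[C:3]1(C)[CH2:7][O:9]1.N#Cc1cccc([C:4]([OH:1])=[O:10])c1`, and how high is its barrier?

Seeing only these structures, the forecaster reasoned that O9 would approach the double bond as an electrophile. The two methyl groups on C3 should stabilize positive character there. The forecaster expected the forming bond to C7 to be the shorter one and the bond to C3 to be the longer one. The forecaster judged that an activated peracid and an electron-rich alkene would face a low barrier. It argued that the cyano group would make O9 more electrophilic and should trim the barrier further. The forecaster reasoned that a strong carbonyl and two carbon-oxygen bonds would replace a weak oxygen-oxygen bond, a mistaken tally, since the new carbonyl only replaces the peracid's own and the alkene's π bond is also lost. That exchange, as the forecaster counted it, should make the step strongly exothermic, and the transition state should lie early.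

Now let us read the drawing itself, atom by atom, and take it slowly. As drawn, from left to right, this step is an epoxidation of an alkene by a peracid (the Prilezhaev reaction). Partner A is `[CH2:7]=[C:3](C)C`, which bears C3 and C7, and partner B is `N#Cc1cccc([C:4](=[O:1])[O:10][OH:9])c1`, which bears O1, C4, H9, O9 and O10. In partner A, C3 carries two methyl groups and a double bond to C7, and C7 is a bare methylene end. In partner B, O9 is bonded to H9 and to O10, O10 is bonded to C4, and C4 has a double bond to O1. C4 stands on the ring that also bears the cyano group. Across the arrow, the bonds C7-O9, C3-O9 and H9-O1 form, and the bonds O9-H9 and O9-O10 break. C7-C3 drops to a single bond, C4-O1 drops to a single bond and O10-C4 rises to a double bond. On the right of the arrow, O9 stands in a ring with C3 and C7, and the former H9 stands on O1, which leaves a carboxylic acid on the cyano-bearing ring.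

With the atoms in hand, we can go through the geometry. How close has O9 come to the two alkene carbons? The optimised transition state has a C7-O9 distance of 2.08 Å at the transition state. The forecast of 1.98 Å for C7-O9 came out 0.10 Å too short, which counts as a hit. The contact to the other carbon stands at a C3-O9 distance of 2.17 Å. The forecast of 2.22 Å for C3-O9 came out 0.05 Å too long, which counts as a hit. For comparison, the finished ring has a C7-O9 distance of 1.43 Å at the product end of the path and a C3-O9 distance of 1.45 Å.

What about the bond that O9 must give up? O9-O10 starts from an O9-O10 distance of 1.42 Å at the reactant end of the path and stands at an O9-O10 distance of 1.81 Å at the transition state. And the hydrogen? Here, O9-H9 at the transition state, 1.00 Å, is shorter than H9-O1, 1.67 Å.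

Next, look at the motion that carries the structure across the saddle point, which has a single imaginary frequency of 412i cm-1. C7-O9 makes up 39% of the stretching of the several forming and breaking bonds in the imaginary mode, while O9-O10 makes up 32% of the stretching of the several forming and breaking bonds in the imaginary mode. O9-H9 makes up 0% of the stretching of the several forming and breaking bonds in the imaginary mode.

How high is the climb? Energies are given in electronic energy at ωB97M-V/def2-TZVP//B3LYP-D3(BJ)/def2-SVP in the gas phase and a barrier is counted from the separated molecules, unless something else is named. Let us begin with the frontier orbitals of the two partners, which are the HOMO of partner A at -6.7 eV at B3LYP-D3(BJ)/def2-SVP and the LUMO of partner B at -2.5 eV at B3LYP-D3(BJ)/def2-SVP. Across the pair, the gap from the HOMO of partner B to the LUMO of partner A at B3LYP-D3(BJ)/def2-SVP, 8.5 eV, is larger than the gap from the HOMO of partner A to the LUMO of partner B at B3LYP-D3(BJ)/def2-SVP, 4.2 eV. For the passage over the saddle point, the calculation gives a barrier of 18.4 kcal/mol above the separated molecules, in electronic energy at ωB97M-V/def2-TZVP//B3LYP-D3(BJ)/def2-SVP in the gas phase. The blind forecast of 12.0 kcal/mol for the barrier in electronic energy above the separated molecules at ωB97M-V/def2-TZVP//B3LYP-D3(BJ)/def2-SVP in the gas phase came out 6.4 kcal/mol too low. For the step as a whole, the computed value is a reaction energy of -52.6 kcal/mol between the separate, relaxed molecules of the two sides, in electronic energy at ωB97M-V/def2-TZVP//B3LYP-D3(BJ)/def2-SVP in the gas phase.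

One question remains, and it concerns the look of the transition state. Bond orders are Wiberg bond orders in the IAO basis and charges are IAO charges, at B3LYP-D3(BJ)/def2-SVP. With that settled, how far has each bond come? The bond order of C7-O9 at the transition state, 0.31, is larger than that of C3-O9, 0.22. The two bonds that must break carry a bond order of 0.73 for O9-H9 at the transition state and a bond order of 0.54 for O9-O10. Around C4, the saddle point has a bond order of 1.30 for O10-C4 and a bond order of 1.57 for C4-O1. Put as progress, C7-O9 stands at 33% of its change in bond order, and C3-O9 stands at 25% of its change in bond order. For the oxygen-oxygen bond, O9-O10 stands at 45% of its change in bond order. On the hydrogen's side, H9-O1 stands at 13% of its change in bond order, and O9-H9 stands at 7% of its change in bond order. Along the path H9-O1 and O9-H9 change together. Along the path the bonds change in one stage. On average the several forming and breaking bonds stand at 24% of their change in bond order at the transition state. The blind forecast that the transition state would be early holds: this is an early transition state.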